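On seeing the ring `N[C:5]1(N)[CH:8]=[CH:1][N:6]=[CH:9]1` and the open chain `[CH-]=[N+]=CC=C(N)N`, the forecaster thought of a plain ring opening, one in which a carbon-carbon single bond would have to go and nothing new would be made in return.

The drawn structures say this much. The reactant is a five-membered ring. C5 is its saturated carbon and carries both amino groups. C9 is doubly bonded to N6, and C1 is doubly bonded to C8. In the step, C5-C9 breaks. In the product as drawn, C5-C8 rises to a double bond, C8-C1 drops to a single bond, and C1-N6 rises to a double bond. N6 then bears a formal positive charge and C9 a formal negative one, at the end of an open chain. With its labels the whole change is `N[C:5]1(N)[CH:9]=[N:6][CH:1]=[CH:8]1>>N[C:5](N)=[CH:8][CH:1]=[N+:6]=[CH-:9]`.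

From there the forecaster reasoned toward the barrier. It reasoned that the two amino groups on C5 would feed their lone pairs into the chain as the bond stretched, and that this should ease the climb. It argued that a whole carbon-carbon single bond would still have to be paid for, so the climb was expected to stay costly. The forecaster judged that the charge-separated open chain should lie above the neutral ring in energy. On that ground it expected a transition state that looks like the product, with C5-C9 stretched beyond an ordinary single bond.

Now to what the calculation gives, beginning with the geometry. The reacting atoms form a ring of five atoms at the saddle point, and the path runs in one stage. The optimised structures have C5-C9 at 1.54 Å at the reactant end of the path and C5-C9 at 2.47 Å at the transition state. On that distance, the forecast of 2.15 Å for C5-C9 is 0.32 Å shorter than the calculated value.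

The next question is how the electrons have moved by that point. A word on terms: by bond order is meant the Wiberg bond order in the IAO basis, by charge the IAO charge, at B3LYP-D3(BJ)/def2-SVP. The breaking bond keeps a C5-C9 bond order of 0.26 at the transition state. Along the chain the saddle point shows a C5-C8 bond order of 1.27, a C8-C1 bond order of 1.45 and a C1-N6 bond order of 1.36. The two ends of the breaking bond can be followed by their charges. For the carbon that takes the formal negative charge, the calculation finds a charge of -0.01 e on C9 at the reactant end of the path and a charge of -0.21 e on C9 at the transition state. The carbon with the amino groups carries a charge of 0.20 e on C5 at the reactant end of the path and a charge of 0.23 e on C5 at the transition state. As a measure of progress, C5-C9 stands at 76% of its change in bond order. The blind forecast that the transition state would be late holds: this is a late transition state.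

That leaves the energies, and for them a convention is needed: what follows is electronic energy at ωB97M-V/def2-TZVP on geometries from B3LYP-D3(BJ)/def2-SVP in the gas phase wherever nothing else is named, with each barrier counted from the minimum at the reactant end of the path. Going from ring to open chain comes with a 28.7 kcal/mol reaction energy in electronic energy between the minima at the two ends of the path at ωB97M-V/def2-TZVP//B3LYP-D3(BJ)/def2-SVP in the gas phase. For the climb itself there are three methods to set side by side. The method used for the geometries yields a barrier in electronic energy above the minimum at the reactant end of the path at B3LYP-D3(BJ)/def2-SVP in the gas phase that comes to 36.6 kcal/mol. A second functional on the same geometries returns a barrier in electronic energy above the minimum at the reactant end of the path at M06-2X/def2-TZVP//B3LYP-D3(BJ)/def2-SVP in the gas phase that comes to 44.7 kcal/mol. The third, the reference of this text, has a barrier in electronic energy above the minimum at the reactant end of the path at ωB97M-V/def2-TZVP//B3LYP-D3(BJ)/def2-SVP in the gas phase that comes to 45.7 kcal/mol. Against that number, the blind forecast of 33.0 kcal/mol for the barrier in electronic energy above the minimum at the reactant end of the path at ωB97M-V/def2-TZVP//B3LYP-D3(BJ)/def2-SVP in the gas phase lies 12.7 kcal/mol under the calculated value.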